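Question: what happens, bond by bond, when `COc1ccc(C2=CCC(=O)OC2)cc1` loses carbon dioxide, and how high is the barrier?

Answer. The ring of `COc1ccc([C:2]2=[CH:3][CH2:9][C:8](=O)[O:5][CH2:4]2)cc1` has six atoms: C2, C3, C9, C8, O5 and C4. C2 carries the para-methoxyphenyl group, with the methoxy group at the far end of the benzene ring, and a double bond joins C2 to C3. C3 bears one hydrogen. C4 is a methylene group set between C2 and the ring oxygen O5. C9 is a methylene group set between C3 and C8. C8 is the ester carbon, bonded to O5 and to its carbonyl oxygen.

Comparing the two sides of the reaction, C4-O5 and C9-C8 break. C2-C4 and C9-C3 each rise to a double bond, C3-C2 drops to a single bond, and O5-C8 rises to a double bond. The fragments are the diene `[CH2:9]=[CH:3][C:2](=[CH2:4])c1ccc(OC)cc1`, which keeps the aryl group on C2, and `O=[C:8]=[O:5]`, which takes away C8 with both of its oxygens.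

The step drawn here, read from left to right, is a retro-hetero-Diels-Alder loss of carbon dioxide from a 3,6-dihydro-2-pyranone to a diene.

From the structures one would expect the electrons to move around the ring in one cyclic shift, with no intermediate on the way. The path should then run in a single stage. The forecaster reasoned that the two breaking bonds were not equivalent. Stretching C4-O5 should put positive character on C4 and on the allyl-type fragment through C2 and C3. The forecaster mistakenly thought that the para-methoxyphenyl group on C2 should stabilise that character strongly; C2 is the middle carbon of the allyl unit, so the charge cannot spread into a group there. The departing O5 should carry negative character that the ester carbonyl would delocalise. The forecaster thought that C9-C8 had no comparable stabilisation. The forecaster concluded that C4-O5 would change before C9-C8. The forecaster assumed a mildly uphill balance between the two ends, and it inferred that the transition state should be central. The forecaster judged that the step would cost a good deal of energy and that the aryl group on C2 would lower that cost somewhat.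

Now the path. The level is B3LYP-D3(BJ)/def2-SVP in the gas phase and the energies are given in electronic energy, unless something else is named; a barrier is counted from the minimum at the reactant end of the path. Bond orders are Wiberg bond orders in the IAO basis. What there is to look at in the ring is the pair of bonds that must break, C4-O5 and C9-C8. At 3% of the stretch of the path in which the bonds change the electronic energy at B3LYP-D3(BJ)/def2-SVP in the gas phase is 12.4 kcal/mol above the minimum at the reactant end of the path, with C9-C8 at 1.53 Å (bond order 0.94), C4-O5 at 1.61 Å (0.85).

Where does the transition state lie? The transition state comes at 52% of the stretch of the path in which the bonds change. The blind forecast that the transition state would be central holds: judged by how far the bond changes have come, the transition state is central. The same pair of ring bonds is the thing to read again at the top of the climb. At 52% of the stretch of the path in which the bonds change the electronic energy at B3LYP-D3(BJ)/def2-SVP in the gas phase is 41.5 kcal/mol above the minimum at the reactant end of the path, with C9-C8 at 1.79 Å (bond order 0.59), C4-O5 at 2.17 Å (0.29). At 52% of that stretch the path is not yet at its end: the energy there lies 40.7 kcal/mol above the minimum at the product end of the path. The step has a 0.8 kcal/mol reaction energy in electronic energy between the minima at the two ends of the path at B3LYP-D3(BJ)/def2-SVP in the gas phase.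

How high is the barrier? The climb comes out as a 41.5 kcal/mol barrier in electronic energy above the minimum at the reactant end of the path at B3LYP-D3(BJ)/def2-SVP in the gas phase. Beside it stands a 46.5 kcal/mol barrier in electronic energy above the minimum at the reactant end of the path at ωB97M-V/def2-TZVP//B3LYP-D3(BJ)/def2-SVP in the gas phase. The blind forecast of 43.0 kcal/mol for the barrier in electronic energy above the minimum at the reactant end of the path at B3LYP-D3(BJ)/def2-SVP in the gas phase came out 1.5 kcal/mol too high, which counts as a hit.

Do the two ring bonds break together or one after the other? At the transition state, C4-O5 is further along than C9-C8. C4-O5 is half changed at 41% of the stretch of the path in which the bonds change, and C9-C8 is half changed at 59% of that stretch. The blind forecast that C4-O5 would change before C9-C8 along the path holds: along the path C9-C8 lags behind C4-O5.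

How many stages does the path have? The forecast that the path would run in one stage holds: the path has a single stage.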